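How high is the barrier for this step on iron? Here is the step, from start to end: `COC[C@]1(O)OCC[C:6]1=[O:7].[FeH2:3]<-1<-2(<-[NH:8](CC[P:9]2(C(C)C)C(C)C)CC[P:4]1(C(C)C)C(C)C)<-[C-]#[O+]>>COC[C@]1(O)OCC[C@@H:6]1[O-:7].[FeH+:3]<-1<-2(<-[NH:8](CC[P:9]2(C(C)C)C(C)C)CC[P:4]1(C(C)C)C(C)C)<-[C-]#[O+]`

The step is the shift of a hydride from a pincer complex of iron to a carbonyl group, as far as the ion pair. In the drawing an arrow marks a bond for which the ligand gives both electrons. The source of both energies and geometries is a neural network potential named OrbMol v2. The two drawn molecules form one complex at the start. The ligands on Fe3 at the start include carbon monoxide and an amine pincer with two diisopropylphosphino arms. Fe3 also carries H3a and H3b, and N8 carries H8. The ketone carbon C6 sits in a five-membered ring with one ring oxygen, C6 is bonded to O7, and the next ring carbon bears a hydroxyl and a methoxymethyl arm. As the drawing has it, C6-H3a forms while Fe3-H3a breaks. This is one step of the cycle, from a complex treated as already formed. The complex was taken as a singlet throughout.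

The forecaster saw the structures, the type of step, the method and a remark on the start, but no number. The forecaster read the two hydrides as opposite one another on iron, each a strong donor across from another strong donor, which left H3a weakly held and strongly hydridic, with the electron-rich phosphine arms pushing it further. It took the carbon monoxide as mainly a support for the cationic iron fragment left behind. It judged C6 quite electrophilic, a strained ring ketone beside a carbon carrying inductive withdrawers. It reasoned that H8 would stay on N8 and hydrogen-bond to O7 ever more firmly as charge built there, with the neighbouring hydroxyl helping too, and that together these would offset much of the cost of separating charge in the gas phase. Little beyond bending the carbonyl and stretching the iron-hydride bond seemed needed, which pointed to a low barrier. The forecaster judged that the tight ion pair spoke for the end, but that the lost carbon-oxygen pi bond and the bare alkoxide put it somewhat uphill. With the step near thermoneutral, it placed the saddle point central to slightly late, with the forming bond still well stretched.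

OrbMol v2 was fitted to ωB97M-V/def2-TZVPD; a small network trained at this level on similar steps corrected its electronic energies. Electronic energies contain no zero-point energy, while a hydrogen moves in this step. The measure is gas-phase electronic energy, from the first minimum. The step passes through a saddle point 9.7 kcal/mol above the start. The barrier is counted from one arrangement and conformer of the partners, and a lower one is not ruled out. For the barrier the forecast came to 9.0 kcal/mol, 0.7 kcal/mol too low. Counted from the start, the final form is 7.1 kcal/mol higher. That leaves 2.6 kcal/mol for the reverse step. One barrier of the step, forward or back, lies near the method's error. The guess of 3.0 kcal/mol for the end minus the start came out 4.1 kcal/mol too low.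

Turn now to the two bonds in play. C6-H3a is 1.59 Å at the top of the barrier. On C6-H3a in the transition state the forecaster said 1.62 Å, which is 0.03 Å too long. Fe3-H3a is 1.69 Å at the top of the barrier. On Fe3-H3a at the saddle point the forecaster gave 1.70 Å, which is 0.01 Å too long. The ketone and the amine come next. At the top of the barrier O7···H8 stands at 2.02 Å, and N8-H8 is 1.03 Å at the top of the barrier. At the top of the barrier O7-C6 reads 1.24 Å. The other bonds on Fe3 read as follows: at the top of the barrier Fe3-N8 reads 2.07 Å, and Fe3-P4 stands at 2.21 Å at the top of the barrier. Fe3-P9 comes to 2.24 Å at the top of the barrier, and at the top of the barrier Fe3-H3b reads 1.53 Å.

Last comes the far side of the barrier. The step ends at an ion pair, in which O7 is held by H8 on N8. At the end H3a still bridges to Fe3, though the drawing shows no bond. No bond lengths are given for the start and the end, as too few were checked.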